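What do we actually mean by "the barrier" of this step, when several numbers can be quoted for one saddle point?

Let us begin with the bonds made and broken in `CC[C:1](C(=[OH+])/[CH:6]=[CH:9]/c1ccccc1)=[CH2:5]>>CC[C+:1]1C(O)=[CH:6][C@H:9](c2ccccc2)[CH2:5]1`. C5-C9 forms, and it is the one new bond drawn; no bond is drawn as breaking outright. C5-C1 drops to a single bond, and C6-C9 drops to a single bond. C9 carries the phenyl group, C1 carries the ethyl group, and C5 is a methylene end. The formal positive charge stands on the oxygen in the reactant and on C1 in the product, where the oxygen is a hydroxyl group on a carbon double-bonded to C6. The product contains a five-membered ring.

The step drawn here, read from left to right, is a Nazarov cyclisation.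

Now your question can be put in parts. How high is the saddle point between these two structures? Does that height depend on the kind of energy we quote? Does it depend on the place where the count starts?

What follows is electronic energy at ωB97M-V/def2-TZVP on geometries from B3LYP-D3(BJ)/def2-SVP in the gas phase wherever nothing else is named, with each barrier counted from the reactant at its lowest located minimum. On that footing, the step has a 17.3 kcal/mol barrier in electronic energy above the reactant at its lowest located minimum at ωB97M-V/def2-TZVP//B3LYP-D3(BJ)/def2-SVP in the gas phase.

Let us walk from one kind of energy to the next. With zero-point energy included, the step has a 16.1 kcal/mol barrier in electronic energy with zero-point energy above the reactant at its lowest located minimum at ωB97M-V/def2-TZVP//B3LYP-D3(BJ)/def2-SVP in the gas phase. The same move can also be made at the level of the geometries, and there going from electronic energy to electronic energy with zero-point energy at B3LYP-D3(BJ)/def2-SVP in the gas phase lowers the barrier, counted from the reactant at its lowest located minimum, by 1.2 kcal/mol. Next comes the enthalpy, where the step has a 15.6 kcal/mol barrier in enthalpy above the reactant at its lowest located minimum at ωB97M-V/def2-TZVP//B3LYP-D3(BJ)/def2-SVP in the gas phase. At the level of the geometries, going from electronic energy to enthalpy at B3LYP-D3(BJ)/def2-SVP in the gas phase lowers the barrier, counted from the reactant at its lowest located minimum, by 1.7 kcal/mol.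

Then we reach free energy. The harmonic treatment gives a 17.3 kcal/mol barrier in free energy (harmonic, 1 atm) above the reactant at its lowest located minimum at ωB97M-V/def2-TZVP//B3LYP-D3(BJ)/def2-SVP in the gas phase. Its counterpart in the other standard state is a 17.3 kcal/mol barrier in free energy (harmonic, 1 M) above the reactant at its lowest located minimum at ωB97M-V/def2-TZVP//B3LYP-D3(BJ)/def2-SVP in the gas phase.

One further treatment needs a word of explanation. The treatment of low modes after Grimme gives each vibration an entropy between that of a harmonic oscillator and that of a free rotor, nearer the rotor the softer the vibration is, while zero-point energy and enthalpy stay harmonic. With this treatment the step has a 16.8 kcal/mol barrier in free energy (low modes after Grimme, 1 atm) above the reactant at its lowest located minimum at ωB97M-V/def2-TZVP//B3LYP-D3(BJ)/def2-SVP in the gas phase. In the other standard state, the same treatment gives a 16.8 kcal/mol barrier in free energy (low modes after Grimme, 1 M) above the reactant at its lowest located minimum at ωB97M-V/def2-TZVP//B3LYP-D3(BJ)/def2-SVP in the gas phase.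

That leaves the place where the count starts. So far, every barrier has started from the reactant at its lowest located minimum. The minimum at the reactant end of the path is a starting point of its own, and from there the step has a 15.9 kcal/mol barrier in electronic energy above the minimum at the reactant end of the path at ωB97M-V/def2-TZVP//B3LYP-D3(BJ)/def2-SVP in the gas phase.

And where does the step lead? It ends at a -2.2 kcal/mol reaction energy in electronic energy between the minima at the two ends of the path at ωB97M-V/def2-TZVP//B3LYP-D3(BJ)/def2-SVP in the gas phase. The level of the geometries gives a 2.9 kcal/mol reaction energy in electronic energy between the minima at the two ends of the path at B3LYP-D3(BJ)/def2-SVP in the gas phase.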